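What exactly is meant by the barrier of this step, `Clc1ccc(/[CH:2]=[CH:10]/[CH:8]=[CH:9]\[CH:11]=[CH:4]/[CH:6]=[CH2:5])cc1>>Clc1ccc([C@H:2]2[CH2:5]\[CH:6]=[CH:4]/[CH:11]=[CH:9]\[CH:8]=[CH:10]/2)cc1`?

Let us start with the bonds, reading them off the drawing. C5-C2 is the new bond: C5, the methylene end of the chain, closes onto C2, the carbon attached to the chlorinated benzene ring. No drawn bond breaks. Along the chain, C5-C6, C4-C11, C9-C8 and C10-C2 drop to a single bond each, and C6-C4, C11-C9 and C8-C10 rise to a double bond each. The product is a ring of eight carbon atoms.

As drawn, from left to right, this step is an 8 pi electrocyclic ring closure of an octatetraene. The barrier is counted from the lowest conformer of the tetraene; the reactant end of the computed path is a coiled form of the chain that lies above that conformer, so a height counted from that end is smaller and is not the barrier of the reaction.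

That leaves three things open. How high does the saddle point stand? From which starting point is that height counted? And how far does the answer move with the level of theory and the medium?

Before any number, we have to agree on what a number means. Unless something else is named, an energy here is an electronic energy at ωB97M-V/def2-TZVP on geometries from B3LYP-D3(BJ)/def2-SVP in the gas phase and a barrier is counted from the reactant at its lowest located minimum.

In the calculation, this closure has a 16.0 kcal/mol barrier at ωB97M-V/def2-TZVP//B3LYP-D3(BJ)/def2-SVP in the gas phase, in electronic energy, above the reactant at its lowest located minimum. That is one correct answer to your question, and another starting point gives a second one. Take the minimum at the reactant end of the path. Seen from there, the same saddle point has a 5.6 kcal/mol barrier at ωB97M-V/def2-TZVP//B3LYP-D3(BJ)/def2-SVP in the gas phase, in electronic energy, above the minimum at the reactant end of the path.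

Now return to the lowest conformer, keep the geometries and change the method behind the energy. On the geometries optimised at B3LYP-D3(BJ)/def2-SVP, the saddle point's and those of the minima on both sides, the barrier in electronic energy above the reactant at its lowest located minimum in the gas phase comes to 12.8 kcal/mol at B3LYP-D3(BJ)/def2-SVP, 18.0 kcal/mol at B3LYP/6-31G(d), 14.0 kcal/mol at B3LYP-D3(BJ)/def2-TZVP, 12.8 kcal/mol at PBE0-D3(BJ)/def2-TZVP and 16.0 kcal/mol at ωB97M-V/def2-TZVP.

Each of these can be set against the values from the method that produced the geometries. Begin with the smallest basis set of the comparison: from B3LYP-D3(BJ)/def2-SVP to B3LYP/6-31G(d)//B3LYP-D3(BJ)/def2-SVP the barrier, counted from the reactant at its lowest located minimum, rises by 5.2 kcal/mol (this shift includes the effect of dropping the dispersion correction); both barriers are in electronic energy in the gas phase. Next, from B3LYP-D3(BJ)/def2-SVP to B3LYP-D3(BJ)/def2-TZVP//B3LYP-D3(BJ)/def2-SVP the barrier, counted from the reactant at its lowest located minimum, rises by 1.2 kcal/mol; both barriers are in electronic energy in the gas phase. For the remaining comparison of this kind, from B3LYP-D3(BJ)/def2-SVP to PBE0-D3(BJ)/def2-TZVP//B3LYP-D3(BJ)/def2-SVP the barrier, counted from the reactant at its lowest located minimum, moves by 0.0 kcal/mol: the two values count as about the same; both barriers are in electronic energy in the gas phase.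

What happens when a continuum surrounds the molecule? Take one solvent at a time. For the first, the barrier, counted from the reactant at its lowest located minimum, rises by 1.3 kcal/mol on the way from the gas phase into a conductor-like polarizable continuum model of acetonitrile, at B3LYP-D3(BJ)/def2-SVP, in electronic energy, and the barrier, counted from the reactant at its lowest located minimum, rises by 1.2 kcal/mol on the way from the gas phase into the SMD (solvation model based on density) continuum model of acetonitrile, at B3LYP-D3(BJ)/def2-SVP, in electronic energy. For the second, the barrier, counted from the reactant at its lowest located minimum, moves by 0.7 kcal/mol on the way from the gas phase into a conductor-like polarizable continuum model of toluene, at B3LYP-D3(BJ)/def2-SVP, in electronic energy: the two values count as about the same, and the barrier, counted from the reactant at its lowest located minimum, moves by 0.6 kcal/mol on the way from the gas phase into the SMD (solvation model based on density) continuum model of toluene, at B3LYP-D3(BJ)/def2-SVP, in electronic energy: the two values count as about the same.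

Where does the step lead? The closure has a reaction energy of -14.7 kcal/mol at B3LYP-D3(BJ)/def2-SVP in the gas phase, in electronic energy, between the minima at the two ends of the path. The step has a reaction energy of -21.1 kcal/mol at ωB97M-V/def2-TZVP//B3LYP-D3(BJ)/def2-SVP in the gas phase, in electronic energy, between the minima at the two ends of the path.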